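Which bonds have to be made and broken in `C[N+:5](C)([C@H:3](C(N)=O)[CH3:1])[O-:7]>>NC(=O)[CH:3]=[CH2:1].C[N:5](C)[OH:7]`? You make H1-O7, and you break H1-C1 and C3-N5. The step drawn here, read from left to right, is a Cope elimination. What is the reactant? `[CH3:1][C@@H:3](C(N)=O)[N+:5](C)(C)[O-:7]` is an amine oxide: N5 carries the formal positive charge and is bonded to two methyl groups, C3 and O7, and O7 carries the formal negative charge. What sits on C3? Beside N5, it holds one hydrogen, the amide group and C1, a methyl carbon that bears H1. H1 passes from C1 to O7, and C1-C3 rises to a double bond. What comes out? You get two neutral molecules: `[CH2:1]=[CH:3]C(N)=O`, acrylamide, with the amide group on C3 and a methylene end at C1, and `C[N:5](C)[OH:7]`, a hydroxylamine in which O7 bears the former H1 and is bonded to N5, with two methyl groups on N5.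

A barrier is counted from the reactant at its lowest located minimum; barriers are told in electronic energy, at B3LYP-D3(BJ)/def2-SVP; every structure stays as optimised in the gas phase; a solvent model changes the energy alone. From the gas phase to a conductor-like polarizable continuum model of toluene this step's barrier goes from 22.4 kcal/mol to 24.0 kcal/mol; the shift with the change of medium is +1.6 kcal/mol. Across the 73 steps counted in this class, the median of the shifts is +2.4 kcal/mol, and +1.4 kcal/mol to +3.0 kcal/mol is the span of eight in ten; this step, itself counted, lies within that span. If a further step of this class is in question, its barrier in the gas phase plus 2.4 kcal/mol stands for the one in the conductor-like model of toluene; the margin on that is 1.0 kcal/mol, the span's greatest distance from the median; the margin is as wide as the shift scatters in the class and says nothing of a model's accuracy. Carried out on this step, the rule gives 22.4 kcal/mol plus 2.4 kcal/mol, that is 24.8 kcal/mol; computed in the conductor-like model of toluene, the barrier is 24.0 kcal/mol, and that leaves 0.8 kcal/mol, inside the margin; without the 2.4 kcal/mol of the rule the gap is 1.6 kcal/mol. This step's gas-phase barrier is better taken from ωB97M-V/def2-TZVP, which on the same geometries gives 31.5 kcal/mol.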